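What actually sits on the reacting atoms? The reaction as drawn is `C[CH:8]=[CH2:4].Fc1ccc([C:5](=[O:3])[O:7][OH:9])cc1>>C[C@H:8]1[CH2:4][O:9]1.Fc1ccc([C:5]([OH:3])=[O:7])cc1`. C8 of the alkene carries a methyl group, while C4 is a bare methylene end. O9 is the terminal oxygen of the peroxy chain: it holds H9 and is joined to O7, and O7 sits on C5, which bears the carbonyl oxygen O3 and a benzene ring with a fluorine at the opposite ring position. Reading the two sides against each other, C4-O9, C8-O9 and H9-O3 form, while O9-H9 and O9-O7 break. C4-C8 drops to a single bond, O7-C5 rises to a double bond and C5-O3 drops to a single bond. As drawn, from left to right, this step is an epoxidation of an alkene by a peracid (the Prilezhaev reaction).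

That much needs no calculation. What does need one: how high is the barrier of this step, how much does the step release, and how far does each number depend on the level that delivers it? The saddle point and the minima on both sides were optimised at B3LYP-D3(BJ)/def2-SVP, and each other level named here is a single point on those geometries. Here the level is B3LYP-D3(BJ)/def2-SVP in the gas phase, energies are told in electronic energy and a barrier is measured from the separated molecules, save where something else is named.

Start with the level of the geometries, where the calculation finds a barrier that comes to 12.2 kcal/mol above the separated molecules, in electronic energy at B3LYP-D3(BJ)/def2-SVP in the gas phase. The step as a whole carries a reaction energy that comes to -48.8 kcal/mol between the separate, relaxed molecules of the two sides, in electronic energy at B3LYP-D3(BJ)/def2-SVP in the gas phase. How much of that barrier hangs on the dispersion term? At B3LYP-D3(BJ)/def2-SVP, in electronic energy, the D3(BJ) dispersion term lowers the barrier, counted from the separated molecules, by 3.8 kcal/mol. What stands once that term is gone? The computed barrier is now a barrier that comes to 16.0 kcal/mol above the separated molecules, in electronic energy at B3LYP/def2-SVP//B3LYP-D3(BJ)/def2-SVP in the gas phase. Across the step there is a reaction energy that comes to -49.1 kcal/mol between the separate, relaxed molecules of the two sides, in electronic energy at B3LYP/def2-SVP//B3LYP-D3(BJ)/def2-SVP in the gas phase.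

Does the basis set count for anything, with the dispersion term kept in place? The next level takes another basis set and yields a barrier that comes to 10.1 kcal/mol above the separated molecules, in electronic energy at B3LYP-D3(BJ)/6-31G(d)//B3LYP-D3(BJ)/def2-SVP in the gas phase. Across the step it yields a reaction energy that comes to -47.5 kcal/mol between the separate, relaxed molecules of the two sides, in electronic energy at B3LYP-D3(BJ)/6-31G(d)//B3LYP-D3(BJ)/def2-SVP in the gas phase. Set against B3LYP-D3(BJ)/def2-SVP, B3LYP-D3(BJ)/6-31G(d)//B3LYP-D3(BJ)/def2-SVP lowers the barrier, counted from the separated molecules, by 2.1 kcal/mol; both barriers are in electronic energy in the gas phase.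

A sceptic asks next about a second functional on that basis set. Here the calculation delivers a barrier that comes to 24.2 kcal/mol above the separated molecules, in electronic energy at M06-2X/6-31G(d)//B3LYP-D3(BJ)/def2-SVP in the gas phase. For the whole step it delivers a reaction energy that comes to -55.0 kcal/mol between the separate, relaxed molecules of the two sides, in electronic energy at M06-2X/6-31G(d)//B3LYP-D3(BJ)/def2-SVP in the gas phase. Set against B3LYP-D3(BJ)/def2-SVP, M06-2X/6-31G(d)//B3LYP-D3(BJ)/def2-SVP raises the barrier, counted from the separated molecules, by 12.0 kcal/mol; both barriers are in electronic energy in the gas phase.

What happens when that second functional is paired with another basis set? The saddle point then stands at a barrier that comes to 26.4 kcal/mol above the separated molecules, in electronic energy at M06-2X/def2-TZVP//B3LYP-D3(BJ)/def2-SVP in the gas phase. The two sides are separated by a reaction energy that comes to -54.3 kcal/mol between the separate, relaxed molecules of the two sides, in electronic energy at M06-2X/def2-TZVP//B3LYP-D3(BJ)/def2-SVP in the gas phase. Set against B3LYP-D3(BJ)/def2-SVP, M06-2X/def2-TZVP//B3LYP-D3(BJ)/def2-SVP raises the barrier, counted from the separated molecules, by 14.2 kcal/mol; both barriers are in electronic energy in the gas phase.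

And a third functional on that same basis set? The calculation has a barrier that comes to 22.4 kcal/mol above the separated molecules, in electronic energy at ωB97M-V/def2-TZVP//B3LYP-D3(BJ)/def2-SVP in the gas phase. The step as a whole shows a reaction energy that comes to -50.7 kcal/mol between the separate, relaxed molecules of the two sides, in electronic energy at ωB97M-V/def2-TZVP//B3LYP-D3(BJ)/def2-SVP in the gas phase. Set against B3LYP-D3(BJ)/def2-SVP, ωB97M-V/def2-TZVP//B3LYP-D3(BJ)/def2-SVP raises the barrier, counted from the separated molecules, by 10.2 kcal/mol; both barriers are in electronic energy in the gas phase.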